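`C1CC1[N+:5](=[CH2:4])[O-:8].C/[N:2]=[CH:7]/CC(F)F`

A cyclopropyl group sits on N5 of the nitrone `C1CC1[N+:5](=[CH2:4])[O-:8]`, next to the unsubstituted methylene carbon C4 and to O8, and N5 and O8 carry the formal positive and negative charges. In the imine `C/[N:2]=[CH:7]/CC(F)F`, a methyl group sits on N2, and C7 bears one hydrogen and a methylene group that carries a difluoromethyl group. The product as drawn is `C[N:2]1[O:8][N:5](C2CC2)[CH2:4][C@H:7]1CC(F)F`. The step drawn here, read from left to right, is a 1,3-dipolar cycloaddition of a nitrone to an imine. This way round is one of two ways in which these two partners could add; calculation alone does not settle which way such partners take in an experiment. Two bonds form: C4-C7 joins the methylene end of the nitrone to the imine carbon, and O8-N2 joins the nitrone oxygen to the imine nitrogen. C4-N5 drops to a single bond, and C7-N2 drops to a single bond. The product carries no formal charge, and its new ring has five atoms, with O8 between N2 and N5 and with C4 between N5 and C7. C7 is now a stereocentre with the configuration drawn. At the saddle point the reacting atoms form a ring of five atoms, and the arrangement is endo, with the methyl group on N2 pointing to the side of N5. The class here is one where two molecules meet at the saddle point; the barriers stand above the separated molecules, and B3LYP-D3(BJ)/def2-SVP supplied energies, geometries and harmonic frequencies, for ideal gases at 298.15 K, 1 atm each. The Gibbs free energy of activation is the electronic barrier plus the changes in zero-point energy and thermal enthalpy, plus the entropy term, which is minus the temperature times the change in entropy. The correction of +14.8 kcal/mol carries this step's electronic barrier, 19.1 kcal/mol, to the barrier in free energy, 33.9 kcal/mol. Two molecules become one unit at the saddle point, so free motion turns into vibration: the entropy term alone comes to +13.7 kcal/mol. 65 of this class's steps give a median correction of +15.0 kcal/mol; their middle four fifths span +14.4 kcal/mol to +15.8 kcal/mol; the step told here lies inside that range. An estimate for a further step of the class: its electronic barrier and 15.0 kcal/mol on top, give or take 0.8 kcal/mol; at least four counted steps in five bear that out. Checked on this step itself: 34.1 kcal/mol from the rule, 33.9 kcal/mol from the calculation, a distance of 0.2 kcal/mol, inside the margin.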